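The chloro member is drawn as `C[C:6](C)(Cl)[C:9](=O)[N:1]=[N+:4]=[N-:8]>>C[C:6](C)(Cl)[N:1]=[C:9]=O.[N:4]#[N:8]`, and the trimethylsiloxy member as `C[Si](C)(C)O[C:6](C)(C)[C:9](=O)[N:1]=[N+:4]=[N-:8]>>C[Si](C)(C)O[C:6](C)(C)[N:1]=[C:9]=O.[N:4]#[N:8]`. The two reactions shown share their class: either one, taken from left to right as drawn, is a Curtius rearrangement.

One group separates the two structures, the group on C6: a chlorine atom in the chloro member and, in the trimethylsiloxy member, a trimethylsiloxy group bonded through its oxygen atom. The rest of the account applies to both reactions. The left-hand side holds one molecule, an acyl azide, in which C6 is bonded to the carbonyl carbon C9 and C9 to the azide chain N1, N4, N8. The right-hand side holds two molecules: an isocyanate, with C6 bonded to N1 and N1 doubly bonded to C9, and dinitrogen, built from N4 and N8. The bond C6-N1 is new on the right-hand side. C6-C9 and N1-N4 are gone from it. C9-N1, drawn single on the left-hand side, rises to a double bond, and N4-N8, drawn double there, stands as a triple bond on the right-hand side. On both sides the changed group sits directly on C6, an atom whose bonds change: its reacting neighbour is C9 on the left-hand side and N1 on the right-hand side. In the trimethylsiloxy member the silicon atom is bonded to that oxygen atom, two bonds from C6.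

Structures are not part of the comparison: reactants and products are those of B3LYP-D3(BJ)/def2-SVP, and so are the harmonic frequencies; right-hand side less left-hand side, taken between the separate, relaxed molecules of the two sides: that is either member's reaction energy; what is compared throughout is the reaction energy at B3LYP-D3(BJ)/def2-SVP in the gas phase; lower means further towards the negative; at 1.0 kcal/mol or less apart, two reaction energies are too close to call; the zero-point-corrected energy of a molecule is its electronic energy together with what its harmonic vibrations hold at absolute zero. Taken in electronic energy, the reaction energy is -47.1 kcal/mol in the chloro member's case and -48.6 kcal/mol in the trimethylsiloxy member's; the difference comes to 1.5 kcal/mol, and the lower value belongs to the trimethylsiloxy member. For the reaction energy in the zero-point-corrected energy the calculation returns -49.8 kcal/mol for the chloro member and -51.2 kcal/mol for the trimethylsiloxy member; the difference comes to 1.4 kcal/mol, and the lower value belongs to the trimethylsiloxy member. Subtracting the chloro member's reaction energy from the trimethylsiloxy member's gives the energy of a formal exchange: the trimethylsiloxy member's reaction forwards, the chloro member's backwards. The step from electronic energy to the zero-point-corrected energy changes the reaction energy of the chloro member by -2.7 kcal/mol and that of the trimethylsiloxy member by -2.6 kcal/mol; the difference reads -1.5 kcal/mol in electronic energy and -1.4 kcal/mol in the zero-point-corrected energy and so changes by 0.1 kcal/mol. For this class the count runs over 297 pairs, which draw on 203 reactions: a pair's difference changes by a median of 0.1 kcal/mol, against 2.6 kcal/mol for a reaction energy alone, both as sizes; in eight pairs out of ten the change is 0.2 kcal/mol or less; of 148 pairs with a lower member in electronic energy, that member is still the lower in the zero-point-corrected energy in 138, the other one in none, and the call is too close in 10; this pair was itself counted. For one more pair from the class, the difference in electronic energy is kept as the estimate in the zero-point-corrected energy, with 0.2 kcal/mol either way covering eight cases out of ten; of the 148 ranked pairs the ranking survives in 138; single reaction energies are shifted at least twice as much, 2.6 kcal/mol against 0.1 kcal/mol in the median; the counts compare one setting with the other and give no verdict on the harmonic treatment. This pair's own difference changes by 0.1 kcal/mol between the two settings, within the rule's 0.2 kcal/mol; the trimethylsiloxy member stays the lower member, in electronic energy and in the zero-point-corrected energy.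

How often such an estimate holds was counted on some computed cases of the class; for further cases it may hold less often.

The electronic reaction energies are better taken from ωB97M-V/def2-TZVP, which on the same geometries gives -56.5 kcal/mol for the chloro member and -58.6 kcal/mol for the trimethylsiloxy member.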